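Which bonds have to be made and broken in `Cl[C:3]#[N+:8][O-:6].C/[CH:5]=[N:7]/C>>C[C@@H:5]1[O:6][N:8]=[C:3](Cl)[N:7]1C`? C3-N7 and O6-C5 are the two new bonds. N7-C5 drops to a single bond. C3-N8 is drawn triple on the left and double on the right. The product holds a ring of five atoms: O6, N8, C3, N7 and C5. The chlorine stays on C3, and a methyl group stays on each of C5 and N7.

The step drawn here, read from left to right, is a 1,3-dipolar cycloaddition of a nitrile oxide to an imine.

All of this is bookkeeping from the drawing, and it puts no price on anything. What has to be known next? How high is the saddle point between these two ends? And is "the barrier" one number at all? If it is several, how far apart do they stand, and what separates them?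

Before any figure, the terms have to be fixed: unless something else is named, an energy here is an electronic energy at ωB97M-V/def2-TZVP on geometries from B3LYP-D3(BJ)/def2-SVP in the gas phase, and a barrier is counted from the separated molecules. On those terms the calculation finds a barrier of 7.2 kcal/mol in electronic energy above the separated molecules at ωB97M-V/def2-TZVP//B3LYP-D3(BJ)/def2-SVP in the gas phase. This is the starting figure, and a sceptic asks at once what each further term does to it.

Zero-point energy is the first thing to put in, and with it the step has a barrier of 8.1 kcal/mol in electronic energy with zero-point energy above the separated molecules at ωB97M-V/def2-TZVP//B3LYP-D3(BJ)/def2-SVP in the gas phase. Does the thermal correction to enthalpy matter? The step shows a barrier of 7.3 kcal/mol in enthalpy above the separated molecules at ωB97M-V/def2-TZVP//B3LYP-D3(BJ)/def2-SVP in the gas phase.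

What about free energy? Here, going from electronic energy to free energy (harmonic, 1 atm) at B3LYP-D3(BJ)/def2-SVP in the gas phase raises the barrier, counted from the separated molecules, by 13.6 kcal/mol. The figure for the saddle point is then a barrier of 20.8 kcal/mol in free energy (harmonic, 1 atm) above the separated molecules at ωB97M-V/def2-TZVP//B3LYP-D3(BJ)/def2-SVP in the gas phase.

Does that figure depend on how the soft vibrations are handled? The treatment of low modes after Grimme gives each vibration an entropy between that of a harmonic oscillator and that of a free rotor, closer to the rotor the softer the vibration, while zero-point energy and enthalpy stay harmonic. Handled this way, the step has a barrier of 19.9 kcal/mol in free energy (low modes after Grimme, 1 atm) above the separated molecules at ωB97M-V/def2-TZVP//B3LYP-D3(BJ)/def2-SVP in the gas phase.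

One question is still open: what standard state stands behind these free energies? Now the standard state changes. The harmonic treatment gives a barrier of 18.9 kcal/mol in free energy (harmonic, 1 M) above the separated molecules at ωB97M-V/def2-TZVP//B3LYP-D3(BJ)/def2-SVP in the gas phase. The treatment after Grimme gives a barrier of 18.0 kcal/mol in free energy (low modes after Grimme, 1 M) above the separated molecules at ωB97M-V/def2-TZVP//B3LYP-D3(BJ)/def2-SVP in the gas phase.

Each of these figures belongs to one and the same saddle point. What remains to be known is where the step leads.

The step has a reaction energy of -51.6 kcal/mol in electronic energy between the minima at the two ends of the path at ωB97M-V/def2-TZVP//B3LYP-D3(BJ)/def2-SVP in the gas phase.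

The same path also has a reaction energy of -44.2 kcal/mol in electronic energy between the minima at the two ends of the path at B3LYP-D3(BJ)/def2-SVP in the gas phase.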